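In the acid `C[CH:4]([C:8](=[O:7])O)[C:9](C)(C)O`, C4 carries one hydrogen, a methyl group and two carbon neighbours. One neighbour is C8, the carboxyl carbon, which holds a hydroxyl group and the doubly bonded O7. The other is C9, which holds two methyl groups and a hydroxyl group. The partner is water, `[OH2:5]`, with O5 bonded to H5. The product `C[CH:4]([OH:5])[C:8](O)([OH:7])[C:9](C)(C)O` has a different skeleton: C8 now stands between C4 and C9, and C4 holds O5. C9-C4 breaks and C8-C9 forms, so the carbon with the two methyl groups passes from C4 to C8. O5-H5 breaks, while C4-O5 and O7-H5 form, so water is split across C4 and O7. C8-O7 drops to a single bond, and C8 then bears two hydroxyl groups. Three bonds form and two break in this step.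

At the saddle point the reacting atoms form a ring of six atoms. This saddle point and the minima on both sides were optimised at B3LYP-D3(BJ)/def2-SVP, and each other level is a single point on those geometries. What does each of those levels do to the barrier, and how high is the barrier at each one? What follows is electronic energy at B3LYP-D3(BJ)/def2-SVP in the gas phase wherever nothing else is named, with each barrier counted from the separated molecules.

One level keeps the basis set of the optimisation. With that basis set in place, going from B3LYP-D3(BJ)/def2-SVP to B3LYP/def2-SVP//B3LYP-D3(BJ)/def2-SVP, in electronic energy in the gas phase, raises the barrier, counted from the separated molecules, by 3.4 kcal/mol. Two further levels share a second basis set, and they are taken one functional after the other. For the first of them, going from B3LYP-D3(BJ)/def2-SVP to M06-2X/def2-TZVP//B3LYP-D3(BJ)/def2-SVP, in electronic energy in the gas phase, raises the barrier, counted from the separated molecules, by 9.6 kcal/mol. For the second, going from B3LYP-D3(BJ)/def2-SVP to ωB97M-V/def2-TZVP//B3LYP-D3(BJ)/def2-SVP, in electronic energy in the gas phase, raises the barrier, counted from the separated molecules, by 9.4 kcal/mol.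

Now the barriers themselves, in the same order of levels, headed by the level of the geometry. With the saddle point and the minima on both sides kept as optimised at B3LYP-D3(BJ)/def2-SVP, the barrier in electronic energy above the separated molecules in the gas phase comes to 61.8 kcal/mol at B3LYP-D3(BJ)/def2-SVP, 65.2 kcal/mol at B3LYP/def2-SVP, 71.4 kcal/mol at M06-2X/def2-TZVP and 71.2 kcal/mol at ωB97M-V/def2-TZVP.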